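What has to be known before any number can be weighed? The drawing comes first: `C[C@@H](O)[CH2:3]Oc1ccc(N2C[C@@H](OC2=O)COC)cc1.c1c2c(C(=O)[N:4]([O:5])C2=O)ccc1>>[C@H]1(COC)CN(c2ccc(O[CH:3][C@H](O)C)cc2)C(O1)=O.[OH:5][N:4]1C(=O)c2c(C1=O)cccc2`. The forecaster had the drawings, the changing bonds, the method and what was asked, and no number.

What could weaken C3-H3? The forecaster reasoned that the ether oxygen on C3 would donate a lone pair into the developing radical centre. It reasoned that conjugation of that oxygen with the aryl ring would reduce this help. The forecaster thought that the hydroxyl-bearing neighbour would slightly disfavour a polar transition state. It judged that the electron-rich substrate and the electrophilic radical would still be well matched. As drawn, the step is a hydrogen atom transfer to the phthalimide N-oxyl radical.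

Where should H3 stand at the saddle point? The forecaster argued that the oxygen-hydrogen bond formed in the hydroxy imide would be weaker than the carbon-hydrogen bond broken. It expected the step to be endergonic and the transition state to be somewhat late. The forecaster pictured H3 closer to O5 than to C3.

How high should the barrier be? The forecaster reasoned that attraction between the bound partners would raise a barrier counted from them. It expected the loss of zero-point energy in the stretching mode to lower the barrier, and it expected entropy to add to it.

One thing has to be fixed before any energy: the measure is gas-phase free energy (low modes after Grimme, 298 K, 1 atm), from the partners' complex. Behind both energies and geometries stands a neural network potential, OrbMol v2. The potential approximates ωB97M-V with def2-TZVPD. Every electronic energy holds a correction from a small network taught on related steps at the potential's target DFT level.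

How high is the barrier, then? The calculation finds a 22.2 kcal/mol barrier. The blind forecast of 14.0 kcal/mol for the barrier lay 8.2 kcal/mol too low. A single conformer and arrangement of the partners was followed, and a lower one is not ruled out.

What separates the two sides of the step? The step comes with an energy of reaction of 15.1 kcal/mol from one end of the path to the other, with the products together as one complex.

Now the geometry. What of N4-O5, the bond beside the oxygen that receives H3? Across the three structures the calculation shows an N4-O5 distance of 1.25 Å at the start of the path, an N4-O5 distance of 1.33 Å in the transition structure and an N4-O5 distance of 1.36 Å at the end of the path.

What length does the breaking bond C3-H3 have? The substrate shows C3-H3 at 1.09 Å in the path's first minimum, and the computed saddle point has C3-H3 measuring 1.35 Å in the transition state. The guess of 1.30 Å for C3-H3 was 0.05 Å too short.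

And the new bond H3-O5? The product has an H3-O5 length of 0.98 Å at the end of the path, and the transition state has H3-O5 of length 1.20 Å at the transition state. The forecast of 1.20 Å for H3-O5 proved right to the printed digit. The thermal terms come from the potential without the correction.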